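The bonds to make and to break in `CC(C)(c1cc(F)cc(F)c1)[C:8]#[CH:1].Cl[B:9](Cl)[Cl:4]>>CC(C)(c1cc(F)cc(F)c1)/[C:8](=[CH:1]/[B:9](Cl)Cl)[Cl:4]` are these: C1-B9 and C8-Cl4 form, and B9-Cl4 breaks. The step drawn here, read from left to right, is a haloboration of an alkyne, boron and the halogen adding to one side over four centres. The left side holds two molecules. One is the terminal alkyne `[CH:1]#[C:8]C(C)(C)c1cc(F)cc(F)c1`, whose triple bond joins C1, which carries one hydrogen, to C8. C8 is also bonded to a carbon bearing two methyl groups and a phenyl ring, and that ring has fluorine at both positions meta to its point of attachment. The other molecule is boron trichloride, `Cl[B:9](Cl)[Cl:4]`, in which B9 is bonded to three chlorine atoms, one of them Cl4. The right side holds a single molecule, the alkenyl dichloroborane `CC(C)(/[C:8]([Cl:4])=[CH:1]/[B:9](Cl)Cl)c1cc(F)cc(F)c1`. Boron stands on the terminal carbon in this product: C1 carries its hydrogen and B9, and B9 is bonded to C1 and two chlorine atoms. Cl4 passes from B9 to C8, the inner carbon of the former alkyne. C8 carries Cl4 and the carbon bearing the two methyl groups and the fluorinated ring. C1-C8 is drawn triple on the left side and double on the right side. Across this double bond, B9 and Cl4 stand cis to each other, and the carbon with the two methyl groups stands trans to B9. Both levels are run on one set of geometries, from B3LYP-D3(BJ)/def2-SVP; by reaction energy is meant the difference between the separate, relaxed molecules of the two sides; all energies are electronic energies in the gas phase. At B3LYP-D3(BJ)/def2-SVP this step's reaction energy is -24.0 kcal/mol; at ωB97M-V/def2-TZVP it is -19.7 kcal/mol: a shift of +4.3 kcal/mol. In this class, with 87 steps counted, the median shift is +4.0 kcal/mol, with eight of ten between +3.0 kcal/mol and +4.4 kcal/mol; among those counted, this step lies inside that span. Given a further step of the class, add 4.0 kcal/mol to the value at B3LYP-D3(BJ)/def2-SVP, and the result estimates that step's reaction energy at ωB97M-V/def2-TZVP, give or take 1.0 kcal/mol, that span's farthest reach from its median; what the margin covers is the shift's spread among the counted steps, not the error of either level. Worked on this step, -24.0 kcal/mol plus 4.0 kcal/mol makes -20.0 kcal/mol; the calculation at ωB97M-V/def2-TZVP has -19.7 kcal/mol, a gap of 0.3 kcal/mol, inside the margin; the rule aside, 4.3 kcal/mol separates the value at B3LYP-D3(BJ)/def2-SVP from the value at ωB97M-V/def2-TZVP.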